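`N#Cc1cccc([C@@H:5]([CH:8]=[CH2:2])[S:6][C:7]#[N:9])c1`

The ring of atoms in which the bonds change runs through S6, C7, N9, C2, C8 and C5, six atoms in all, in the reaction `N#Cc1cccc([C@@H:5]([CH:8]=[CH2:2])[S:6][C:7]#[N:9])c1>>N#Cc1cccc(/[CH:5]=[CH:8]/[CH2:2][N:9]=[C:7]=[S:6])c1`. The reactant is one molecule built around the stereogenic carbon C5. That carbon bears a hydrogen, a benzene ring, the sulfur S6 of a thiocyanate group and the vinyl group made up of C8 and C2. The benzene ring carries a cyano group meta to C5. In the thiocyanate group, S6 is joined to C7, and C7 is triply bonded to the nitrogen N9. C8 bears one hydrogen, and the terminal methylene carbon C2 bears two. In the single step drawn, the new bond N9-C2 forms between the nitrogen and the methylene end, and S6-C5 breaks. In the same step, C5-C8 rises to a double bond and C8-C2 drops to a single bond. C7-S6 rises to a double bond and N9-C7 drops to a double bond. The product has an (E) double bond between C5 and C8, and C2 now bears an isothiocyanate group through N9. 35 reactions that we have computed ourselves make up a card (a summary in numbers, counted over reactions of one class) of this reaction's class: each is, as drawn, a [3,3]-sigmatropic rearrangement of an allylic cyanate or thiocyanate to an isocyanate or isothiocyanate; they all start from an allyl thiocyanate; for each the path counted is the one that forms the new stereogenic double bond in the (E) form. All energies here are electronic, at ωB97M-V/def2-TZVP//B3LYP-D3(BJ)/def2-SVP in the gas phase, and a barrier is measured from the minimum at the reactant end of the path. 22.8 kcal/mol is the card's median barrier, and 22.5 kcal/mol to 25.4 kcal/mol holds eight of ten of its barriers. The card's test on itself: each member is left out in turn and given the median of the others; the mean absolute error is 1.0 kcal/mol, and 74% of the estimates lie within two kcal/mol. Made without this reaction, the estimate is 22.8 kcal/mol. This reaction's own calculation finds a barrier of 22.7 kcal/mol. This reaction's barrier falls inside the span of eight of ten of the card's barriers. By 0.1 kcal/mol the estimate is too high: a miss smaller than the card's mean error, 1.0 kcal/mol. At the saddle point, for N9-C2 the card's middle eight tenths run from 2.16 Å to 2.25 Å, the card's estimate is 2.24 Å, the calculated length 2.25 Å; for S6-C5 the card's middle eight tenths run from 2.60 Å to 2.69 Å, the card's estimate is 2.65 Å, the calculated length 2.65 Å.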